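In `COC(=O)[c:3]1[n:8][n:9][n:7](-c2cc(F)cc(F)c2)[n:1]1` the five-membered ring holds one carbon and four nitrogens. C3, the ring carbon, carries the methyl ester group, and its ring neighbours are N1 and N8. N7 carries the difluorophenyl group, and its ring neighbours are N1 and N9. The reaction as drawn is `COC(=O)[c:3]1[n:8][n:9][n:7](-c2cc(F)cc(F)c2)[n:1]1>>COC(=O)[C:3]#[N+:1][N-:7]c1cc(F)cc(F)c1.[N:8]#[N:9]`. The step drawn here, read from left to right, is a loss of dinitrogen from a 2,5-disubstituted tetrazole to a nitrile imine. C3-N8 and N7-N9 break, N8 and N9 leave as `N#N`, and C3, N1 and N7 stay joined in `COC(=O)C#[N+][N-]c1cc(F)cc(F)c1`.

The forecaster reasoned that the ester group on C3 would spread the electron density gathering at that end of the opening ring. It reasoned that the difluorophenyl group would stabilize a negative charge building on N7. Both groups should ease the loss of the ring, the forecaster concluded. It argued that the opening would still be costly in electronic energy, since the gain from the new nitrogen-nitrogen triple bond should arrive only toward the end of the path. The forecaster judged N7-N9 to be the weaker of the two breaking bonds. It expected N7-N9 to lengthen first, with C3-N8 following as the dinitrogen unit pulled away. The forecaster reasoned that the separated fragments would lie above the reactant in electronic energy, and it concluded that the transition state should be late. It pictured one concerted, asynchronous stage through a single transition state, with no hidden intermediate along the way.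

What follows is electronic energy at B3LYP-D3(BJ)/def2-SVP in the gas phase wherever nothing else is named, with each barrier counted from the minimum at the reactant end of the path. In the calculation, the bond orders are of Wiberg's kind, in the IAO basis. The bonds to watch along the path are C3-N8 and N7-N9. 3% into the stretch of the path in which the bonds change, the electronic energy at B3LYP-D3(BJ)/def2-SVP in the gas phase stands at 10.6 kcal/mol above the minimum at the reactant end of the path; C3-N8 is 1.37 Å long (bond order 1.27), N7-N9 is 1.48 Å long (1.09).

Do C3-N8 and N7-N9 change together or one after the other? The blind forecast that N7-N9 would change before C3-N8 along the path holds: along the path C3-N8 lags behind N7-N9. N7-N9 is half changed at 24% of the stretch of the path in which the bonds change, and C3-N8 is half changed at 66% of that stretch.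

And in how many stages does the path run? The blind forecast that the path would run in one stage does not hold: the path runs in two stages through a single transition state, with no minimum between them.

Where does the transition state lie? The transition state comes at 71% of the stretch of the path in which the bonds change. The blind forecast that the transition state would be late holds: judged by how far the bond changes have come at the transition state, 73% on average (under 40% early, over 60% late), the transition state is late; the per cent of the stretch says where it lies on the way, which is another measure.

Look now at C3-N8 and N7-N9. 75% into the stretch of the path in which the bonds change, the electronic energy at B3LYP-D3(BJ)/def2-SVP in the gas phase stands at 33.8 kcal/mol above the minimum at the reactant end of the path; C3-N8 is 1.88 Å long (bond order 0.38), N7-N9 is 2.39 Å long (0.17). At 75% of that stretch the path is not yet at its end: the energy there lies 20.5 kcal/mol above the minimum at the product end of the path. The step has a reaction energy in electronic energy between the minima at the two ends of the path at B3LYP-D3(BJ)/def2-SVP in the gas phase that comes to 13.3 kcal/mol.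

How high is the barrier from the reactant end? The calculation gives a barrier of 42.9 kcal/mol in electronic energy above the minimum at the reactant end of the path at ωB97M-V/def2-TZVP//B3LYP-D3(BJ)/def2-SVP in the gas phase, and beside it stands a barrier of 34.3 kcal/mol in electronic energy above the minimum at the reactant end of the path at B3LYP-D3(BJ)/def2-SVP in the gas phase. The blind forecast of 33.0 kcal/mol for the barrier in electronic energy above the minimum at the reactant end of the path at B3LYP-D3(BJ)/def2-SVP in the gas phase came out 1.3 kcal/mol too low, which counts as a hit.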